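`CCO[C@@H:3]([O:7][CH:5]=[CH2:1])[CH:4]=[CH2:2]`

Student: When someone quotes the barrier of this rearrangement, which number do they mean?

Tutor: Start with the ring of six atoms in which the bonds change: C1, C5, O7, C3, C4 and C2, arranged as a boat at the transition state. The reactant is `CCO[C@@H:3]([O:7][CH:5]=[CH2:1])[CH:4]=[CH2:2]`. C1-C2 forms between the two methylene ends, and O7-C3 breaks. Around the ring, C5-O7 rises to a double bond and C3-C4 rises to a double bond, while C1-C5 drops to a single bond and C4-C2 drops to a single bond. What comes out is the aldehyde `CCO/[CH:3]=[CH:4]\[CH2:2][CH2:1][CH:5]=[O:7]`. That is one saddle point. How high does it stand, and in which kind of energy, counted from where?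

A convention comes before any number: what follows is electronic energy at ωB97M-V/def2-TZVP on geometries from B3LYP-D3(BJ)/def2-SVP in the gas phase wherever nothing else is named, with each barrier counted from the reactant at its lowest located minimum. In that convention the climb to the boat comes out as a 31.3 kcal/mol barrier in electronic energy above the reactant at its lowest located minimum at ωB97M-V/def2-TZVP//B3LYP-D3(BJ)/def2-SVP in the gas phase.

Now we go through the kinds of energy in turn. With the vibrations' ground-state energy included, going from electronic energy to electronic energy with zero-point energy at B3LYP-D3(BJ)/def2-SVP in the gas phase lowers the barrier, counted from the reactant at its lowest located minimum, by 1.4 kcal/mol. For the thermal part, going from electronic energy to enthalpy at B3LYP-D3(BJ)/def2-SVP in the gas phase lowers the barrier, counted from the reactant at its lowest located minimum, by 1.6 kcal/mol; the calculation then has a 29.7 kcal/mol barrier in enthalpy above the reactant at its lowest located minimum at ωB97M-V/def2-TZVP//B3LYP-D3(BJ)/def2-SVP in the gas phase. With entropy taken in harmonically, the saddle point stands at a 30.3 kcal/mol barrier in free energy (harmonic, 1 atm) above the reactant at its lowest located minimum at ωB97M-V/def2-TZVP//B3LYP-D3(BJ)/def2-SVP in the gas phase.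

What about the softest vibrations? In the treatment after Grimme, the entropy of each vibration lies between that of a harmonic oscillator and that of a free rotor, closer to the rotor the softer the vibration is, while zero-point energy and enthalpy stay harmonic. Treated this way, going from electronic energy to free energy (low modes after Grimme, 1 atm) at B3LYP-D3(BJ)/def2-SVP in the gas phase moves the barrier, counted from the reactant at its lowest located minimum, by 1.0 kcal/mol, which counts as about the same.

From where is the count made? The path itself ends in a minimum on the reactant side, and counting from that point yields a 31.3 kcal/mol barrier in electronic energy above the minimum at the reactant end of the path at ωB97M-V/def2-TZVP//B3LYP-D3(BJ)/def2-SVP in the gas phase.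

The standard state remains, and there the computed value is a 30.3 kcal/mol barrier in free energy (low modes after Grimme, 1 M) above the reactant at its lowest located minimum at ωB97M-V/def2-TZVP//B3LYP-D3(BJ)/def2-SVP in the gas phase.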